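`CN(C)C(=O)C[C@@:8]1([F:1])[N:4]=[N:6]1`

Take nothing on trust, and begin with what the drawing demands. C8-N4 and C8-N6 have to break, and no bond is drawn as forming. The reaction as drawn is `CN(C)C(=O)C[C@@:8]1([F:1])[N:4]=[N:6]1>>CN(C)C(=O)C[C:8][F:1].[N:4]#[N:6]`. As drawn, from left to right, this step is a loss of dinitrogen from a diazirine to a carbene.

Check that against the atoms, one at a time. The reactant holds a three-membered ring. Its members are C8, N4 and N6. Count the neighbours of C8 on the left: N4, N6, F1 and a methylene carbon, four in all. That methylene carbon leads on to a carbonyl carbon, and the carbonyl carbon bears a nitrogen with two methyl groups; this is the dimethylamide group. Now count again on the right. There C8 has two neighbours, F1 and the methylene carbon. N4 and N6 share a double bond in the ring and a triple bond in dinitrogen, and they leave as that separate molecule. C8-F1 is drawn as a single bond on both sides, and the drawing says nothing else about it.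

So much for the drawing, which carries no energy at all. A claim about energy needs its terms: barriers are counted from the minimum at the reactant end of the path; unless something else is named they are given in electronic energy, in the gas phase, at B3LYP-D3(BJ)/def2-SVP. A claim about bonds needs its scale as well: the bond orders are of Wiberg's kind, in the IAO basis and the charges are IAO charges.

The sceptic's first target is the pair of ring bonds, C8-N4 and C8-N6. How long are they on the climb, and at what energy? 25% into the stretch of the path in which the bonds change, the electronic energy at B3LYP-D3(BJ)/def2-SVP in the gas phase stands at 34.8 kcal/mol above the minimum at the reactant end of the path; C8-N4 is 1.64 Å long (bond order 0.78), C8-N6 is 1.91 Å long (0.65).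

Where does the transition state lie? The transition state is reached at 33% of the stretch of the path in which the bonds change.

How high does the path stand there? The calculation gives a 36.0 kcal/mol barrier in electronic energy above the minimum at the reactant end of the path at B3LYP-D3(BJ)/def2-SVP in the gas phase. Beside it stands a 36.8 kcal/mol barrier in electronic energy above the minimum at the reactant end of the path at ωB97M-V/def2-TZVP//B3LYP-D3(BJ)/def2-SVP in the gas phase.

How far have the bond changes come at this transition state? Judged by how far the bond changes have come at the transition state, 37% on average (under 40% early, over 60% late), the transition state is early; the per cent of the stretch says where it lies on the way, which is another measure.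

Now C8-N4 and C8-N6 once more, beyond the transition state: what bond order remains in each, and how long is each? 96% into the stretch of the path in which the bonds change, the electronic energy at B3LYP-D3(BJ)/def2-SVP in the gas phase stands at 16.5 kcal/mol above the minimum at the reactant end of the path; C8-N4 is 2.47 Å long (bond order 0.07), C8-N6 is 2.71 Å long (0.05). The point at 96% of that stretch is not the path's end: its energy stands 6.8 kcal/mol above the minimum at the product end of the path. The step carries a 9.7 kcal/mol reaction energy in electronic energy between the minima at the two ends of the path at B3LYP-D3(BJ)/def2-SVP in the gas phase.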